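`CS[CH:4]=[C:6]=O.C1[CH:7]=[CH:8]1>>CS[C@@H:4]1[C:6](=O)[C@H:7]2C[C@@H:8]12` Of the two new bonds, the one from the carbonyl carbon of the ketene to a ring alkene carbon and the one from the sulfur-bearing carbon to the other alkene carbon, which has come furthest at the transition state? The methylthio-substituted ketene `CS[CH:4]=[C:6]=O` meets cyclopropene `C1[CH:7]=[CH:8]1`, and the drawn product `CS[C@@H:4]1[C:6](=O)[C@H:7]2C[C@@H:8]12` is a cyclobutanone fused to the cyclopropane ring. Two bonds form, C4-C8 and C6-C7.

For the ketene and cyclopropene, the reactant end of the path is one complex in which the two partners lie side by side.

Bond by bond, the Wiberg order (IAO basis, at B3LYP-D3(BJ)/def2-SVP) at the reactant end of the path, then at the transition state, then at the product end: C4-C8 0.00, 0.14, 0.97; C6-C7 0.01, 0.40, 1.00; C4-C6 1.68, 1.48, 0.91; C7-C8 1.95, 1.48, 0.89. C6-C7 joins the central ketene carbon, which bears the oxygen, to one alkene carbon of cyclopropene, while C4-C8 joins the carbon next to sulfur to the neighbouring alkene carbon; at the transition state C6-C7, which forms, has gone through 40% of its change in bond order, the most among the bonds that form or break, and C4-C8, which forms, through 14%, the least. The synchronicity at the transition state is 0.53: it is counted only over the bonds that form or break (C4-C8 and C6-C7), not over those that only change their order, and 1 would mean that all of them have gone through the same share of their change in bond order.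

In e, and once more in the order reactant end of the path, transition state, product end, the labelled atoms bear these IAO charges, at B3LYP-D3(BJ)/def2-SVP: C4 -0.48, -0.41, -0.26; C6 0.44, 0.33, 0.37; C7 -0.14, -0.13, -0.19; C8 -0.14, -0.09, -0.11. C6 is the carbon of the ketene that lies between the oxygen and C4 and that becomes the carbonyl carbon of the four-membered ring; on the way to the transition state C6 has become more negative by 0.11 e: the largest such shift among the labelled atoms. By the transition state about half of the shift in charge on the labelled atoms has taken place. Added up over the changing bonds that end at one atom, the Wiberg orders at the reactant end of the path, at the transition state and at the product end come to: C6 (C6-C7 and C4-C6): 1.69, 1.88, 1.91, at the transition state neither lowest nor highest by as much as 0.10.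

For the closure of the cyclobutanone ring by C4-C8 and C6-C7 the calculation gives a barrier of 18.4 kcal/mol in electronic energy above the separated molecules at ωB97M-V/def2-TZVP//B3LYP-D3(BJ)/def2-SVP in the gas phase.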